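Which groups sit on or next to the reacting atoms? The step is drawn as `Cl[C:5]#[N+:6][O-:1].COC(=O)[C:4]#[C:9]C(C)(C)C>>COC(=O)[c:4]1[c:5](Cl)[n:6][o:1][c:9]1C(C)(C)C`.

As drawn, from left to right, this step is a 1,3-dipolar cycloaddition of a nitrile oxide to an alkyne.

What are the two molecules on the left? The nitrile oxide `Cl[C:5]#[N+:6][O-:1]` carries chlorine on C5, its carbon end, and C5 is drawn with a triple bond to N6. The formal positive charge stands on N6, and the formal negative charge stands on O1, the oxygen end. The alkyne `COC(=O)[C:4]#[C:9]C(C)(C)C` has a group on each of its two triply bonded carbons. C4 carries a methyl ester group, attached through the carbonyl carbon of the ester, and C9 carries a tert-butyl group, so neither alkyne carbon bears a hydrogen.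

What stands on the right? There is one molecule, `COC(=O)[c:4]1[c:5](Cl)[n:6][o:1][c:9]1C(C)(C)C`, with a five-membered ring of C4, C5, N6, O1 and C9 and no formal charge on any atom.

Which bonds are new? Two bonds form. C5-C4 joins the chlorine-bearing carbon to the ester-bearing carbon, and O1-C9 joins the oxygen end of the nitrile oxide to the carbon with the tert-butyl group. Each new bond links one reactant to the other, and the two of them close the ring.

Which bonds are gone? None breaks in the drawing: C5-N6 and C4-C9, triple on the left, are ring bonds on the right.

Geometries, harmonic frequencies and energies are all computed at B3LYP-D3(BJ)/def2-SVP in the gas phase; throughout this class two molecules become one; each reaction energy is the difference between the separate, relaxed molecules of the two sides: what the product side has, less what the reactant side has; each species counts as an ideal gas at 1 atm, 298.15 K.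

In electronic energy the reaction energy is -94.8 kcal/mol, in free energy -74.0 kcal/mol: this step's correction comes to +20.8 kcal/mol.

+18.3 kcal/mol is the entropy term by itself: two freely moving molecules have become one, which trades translation and rotation for vibration; beside the entropy term stands +2.5 kcal/mol of zero-point energy and thermal enthalpy.

Class aside, over 22,021 computed steps in which two molecules become one, none larger than 28 non-hydrogen atoms, the middle one of the corrections is +18.1 kcal/mol; four in five stay between +16.1 kcal/mol and +19.7 kcal/mol; where no class is known, add 18.1 kcal/mol to the electronic reaction energy and keep a margin of 2.0 kcal/mol. That count is mostly of cycloadditions, though, and a whole class of any kind can lie outside its margin, often at about 15 kcal/mol.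

Counting this class alone, 231 steps give a median correction of +18.6 kcal/mol, four in five between +17.1 kcal/mol and +20.4 kcal/mol; the step told here stands over that range.

With the class known, add 18.6 kcal/mol to a further step's electronic reaction energy to get the one in free energy, with a margin of 1.8 kcal/mol (how far that range reaches from its median); both margins are on the correction between the two kinds of energy, neither on the level's own error.

The coarser rule, worked on this step, gives -76.7 kcal/mol where the calculation has -74.0 kcal/mol: 2.7 kcal/mol apart, outside the coarser rule's margin of 2.0 kcal/mol.

By the class's median, -94.8 kcal/mol plus 18.6 kcal/mol, the estimate for this step is -76.2 kcal/mol: a gap of 2.2 kcal/mol to the computed -74.0 kcal/mol, outside the class's margin of 1.8 kcal/mol; here the class's rule comes nearer.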